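The forecaster reasoned from what it could see: the structures, the bonds that change, the level and the medium. No number of the calculation was open to it. The step on view was `N(C)(C)C(=O)[C@H]1[N:3](CCC[CH2:4][Br:9])C[C@H](C1)SC1=C(N2[C@H]([C@H]1C)[C@@H]([C@H](O)C)C2=O)C(=O)OCOC(=O)O[C@H]1c2ccccc2CCCC1>>O=C([C@@H]1C[C@H](SC2[C@@H]([C@@H]3[C@H](C(N3C=2C(OCOC(O[C@H]2c3c(CCCC2)cccc3)=O)=O)=O)[C@H](O)C)C)C[N+:3]12CCC[CH2:4]2)N(C)C.[Br-:9]`. The step is a displacement of bromide by an amine of the same chain, which closes a ring.

In the reactant the sulfur-bearing ring is five-membered, and its nitrogen carries a four-carbon chain with a terminal bromine. That nitrogen is N3, the terminal carbon is C4 and the bromine is Br9. N3-C4 forms and C4-Br9 breaks. In the drawn product the nitrogen stands in two five-membered rings and carries a formal positive charge, beside a bromide ion. The remaining groups, among them the dimethylamide group on the ring carbon next to N3, are drawn unchanged on both sides.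

The forecaster reasoned that the main cost in the gas phase would be charge separation, since two neutral groups would become a cation and bromide. It reasoned that bromide should be a good leaving group and that the tertiary amine should be a good nucleophile. The primary carbon C4 was expected to be open to attack. The forecaster thought that the ring closure would freeze only a few rotors. The tether should force the nitrogen-carbon-bromine angle away from linear, at some cost. The dimethylamide group should temper the nucleophilicity of the nitrogen. The forecaster argued that the transition state should be polar and fairly late. It pictured a stretched carbon-bromine bond and an advanced nitrogen-carbon bond. The forecaster inferred a barrier from these points, and it guessed a length for each changing bond.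

Behind both energies and geometries stands OrbMol v2, a neural network potential. Numbers mean gas-phase free energy (1 atm, 298 K, Grimme's treatment of low modes), counted from the minimum on the reactant side. For this ring closure the calculation returns a barrier of 27.5 kcal/mol. The blind guess of 24.0 kcal/mol for the barrier lies 3.5 kcal/mol under the calculated value. The same step carries a reaction energy of 4.2 kcal/mol from start to end of the path, where the products lie together as an ion pair. The barrier is that of a single starting conformer.

The geometry comes next. The Wiberg bond orders stem from GFN2-xTB. The saddle point carries a bond order of 0.31 for N3-C4 at the transition state beside a bond order of 0.57 for C4-Br9. By these bond orders the transition state lies earlier than the fairly late one that was forecast. The breaking bond appears in the reactant with C4-Br9 of length 1.95 Å at the start of the path. The optimised saddle point has C4-Br9 measuring 2.47 Å at the transition state. The forecast of 2.58 Å for C4-Br9 is 0.11 Å longer than the calculated value. The forming bond appears in the product with an N3-C4 length of 1.50 Å at the end of the path. The saddle point shows N3-C4 at 2.03 Å at the transition state. The guess of 2.03 Å for N3-C4 is exactly the calculated value. The potential imitates ωB97M-V in def2-TZVPD. The reaction energy is uphill only because nothing solvates the ions in the gas phase: in a polar solvent such a ring closure runs downhill, to the ammonium salt.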